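`C[N:4]=[CH2:5].C/N=[CH:2]/[CH:1]=O`

Four atoms make up the ring in which the bonds change at the saddle point: C1, C2, C5 and N4. The two molecules that come together are `C=NC`, written with labels `C[N:4]=[CH2:5]`, and `C/N=C/C=O`, written with labels `C/N=[CH:2]/[CH:1]=O`. In the small imine, N4 carries a methyl group and is doubly bonded to the methylene carbon C5. In its partner, the aldehyde carbon C1 is joined directly to the imine carbon C2. The product is `C/N=[CH:2]/[CH2:5][N:4](C)[CH:1]=O`.

Reading across the arrow, C5-C2 forms and N4-C1 forms. C1-C2 breaks. C5-N4 drops to a single bond. The net result is that the two atoms of the small imine are slotted in between the formyl group and the imine carbon that used to hold it, and N4 ends up as a formamide nitrogen with its methyl group still in place.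

The saddle point and the minima on both sides of it were optimised at B3LYP-D3(BJ)/def2-SVP. All other levels used for this step are single points on those geometries.

For somebody who wants to quote a barrier for this insertion, two things are open. How high is the climb to the four-atom ring? And how much does the number depend on the level that is named next to it?

A word on conventions comes in here: what follows is electronic energy at B3LYP-D3(BJ)/def2-SVP in the gas phase wherever nothing else is named, with each barrier counted from the separated molecules. For the climb itself, on the geometries optimised at B3LYP-D3(BJ)/def2-SVP, the saddle point's and those of the minima on both sides, the barrier in electronic energy above the separated molecules in the gas phase comes to 54.5 kcal/mol at B3LYP-D3(BJ)/def2-SVP, 59.6 kcal/mol at B3LYP/def2-SVP, 58.6 kcal/mol at M06-2X/def2-TZVP and 59.2 kcal/mol at ωB97M-V/def2-TZVP.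

Two of these levels differ only in the dispersion term, and at B3LYP-D3(BJ)/def2-SVP, in electronic energy, the D3(BJ) dispersion term lowers the barrier, counted from the separated molecules, by 5.1 kcal/mol.

Next come the two levels with the other basis set, each held against the level of the geometries. Set against B3LYP-D3(BJ)/def2-SVP, M06-2X/def2-TZVP//B3LYP-D3(BJ)/def2-SVP raises the barrier, counted from the separated molecules, by 4.1 kcal/mol, both in electronic energy in the gas phase. Set against B3LYP-D3(BJ)/def2-SVP, ωB97M-V/def2-TZVP//B3LYP-D3(BJ)/def2-SVP raises the barrier, counted from the separated molecules, by 4.7 kcal/mol, both in electronic energy in the gas phase.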